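Which bonds have to be made, and which have to give way, in `CCC(=O)[N-:8][N+:5](C)=[CH2:6].c1cc([C:3]#[CH:4])co1>>CCC(=O)[N:8]1[N:5](C)[CH2:6][C:3](c2ccoc2)=[CH:4]1`? Two bonds, C6-C3 and N8-C4, form. C6-N5 drops to a single bond, and C3-C4, drawn triple on the left, is drawn double on the right. On the left, N5 carries a methyl group and the positive formal charge, and N8 carries the acyl group and the negative formal charge. C3 bears the furan ring, and C4 bears a hydrogen. On the right, N8, N5, C6, C3 and C4 make up a five-membered ring, and both formal charges are gone.

As drawn, from left to right, this step is a 1,3-dipolar cycloaddition of an azomethine imine to an alkyne.

A name tells us what is drawn and leaves the energy open. What has to be known is the height of the path between the two sides. Where do the structures behind any such height come from? The saddle point and the minima on both sides were optimised at B3LYP-D3(BJ)/def2-SVP, and every further level is a single point on those geometries. For all that comes next, the level is B3LYP-D3(BJ)/def2-SVP in the gas phase, the energies are given in electronic energy and a barrier is counted from the separated molecules, unless something else is named.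

How high, then, is the saddle point at the level of those geometries? The calculation finds a barrier of 9.6 kcal/mol above the separated molecules, in electronic energy at B3LYP-D3(BJ)/def2-SVP in the gas phase.

Is that a number for the reaction, or a number for one level? The way to ask is to take the same structures through other levels, one at a time. The first single point yields a barrier of 12.3 kcal/mol above the separated molecules, in electronic energy at M06-2X/6-31G(d)//B3LYP-D3(BJ)/def2-SVP in the gas phase. The second brings a barrier of 11.3 kcal/mol above the separated molecules, in electronic energy at PBE0-D3(BJ)/def2-TZVP//B3LYP-D3(BJ)/def2-SVP in the gas phase. The last two levels carry one functional on two basis sets. That pair opens with a barrier of 12.2 kcal/mol above the separated molecules, in electronic energy at ωB97X-D/def2-SVP//B3LYP-D3(BJ)/def2-SVP in the gas phase. It closes with a barrier of 15.3 kcal/mol above the separated molecules, in electronic energy at ωB97X-D/def2-TZVP//B3LYP-D3(BJ)/def2-SVP in the gas phase.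

Now the other end of the path: what separates the relaxed molecules of the two sides? The starting figure is a reaction energy of -66.2 kcal/mol between the separate, relaxed molecules of the two sides, in electronic energy at B3LYP-D3(BJ)/def2-SVP in the gas phase. In the same order, the first single point brings a reaction energy of -68.4 kcal/mol between the separate, relaxed molecules of the two sides, in electronic energy at M06-2X/6-31G(d)//B3LYP-D3(BJ)/def2-SVP in the gas phase. The second has a reaction energy of -69.0 kcal/mol between the separate, relaxed molecules of the two sides, in electronic energy at PBE0-D3(BJ)/def2-TZVP//B3LYP-D3(BJ)/def2-SVP in the gas phase. The third yields a reaction energy of -72.6 kcal/mol between the separate, relaxed molecules of the two sides, in electronic energy at ωB97X-D/def2-SVP//B3LYP-D3(BJ)/def2-SVP in the gas phase. The fourth closes the series with a reaction energy of -65.2 kcal/mol between the separate, relaxed molecules of the two sides, in electronic energy at ωB97X-D/def2-TZVP//B3LYP-D3(BJ)/def2-SVP in the gas phase.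

One question remains for the barrier: which way does each single point stand from the level of the geometries, and by how much? Take the levels in the same order once more. From B3LYP-D3(BJ)/def2-SVP to M06-2X/6-31G(d)//B3LYP-D3(BJ)/def2-SVP the barrier, counted from the separated molecules, rises by 2.7 kcal/mol; both barriers are in electronic energy in the gas phase. Next in line, from B3LYP-D3(BJ)/def2-SVP to PBE0-D3(BJ)/def2-TZVP//B3LYP-D3(BJ)/def2-SVP the barrier, counted from the separated molecules, rises by 1.7 kcal/mol; both barriers are in electronic energy in the gas phase. With the pair that shares a functional, from B3LYP-D3(BJ)/def2-SVP to ωB97X-D/def2-SVP//B3LYP-D3(BJ)/def2-SVP the barrier, counted from the separated molecules, rises by 2.6 kcal/mol; both barriers are in electronic energy in the gas phase. And at the other basis set of that pair, from B3LYP-D3(BJ)/def2-SVP to ωB97X-D/def2-TZVP//B3LYP-D3(BJ)/def2-SVP the barrier, counted from the separated molecules, rises by 5.7 kcal/mol; both barriers are in electronic energy in the gas phase.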